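A: Take the structures as drawn. The 1,3-dioxolan-2-yl member is `C1COC(/[CH:8]=[CH:7]/[O:1][CH2:9][C:4]#[CH:2])O1>>C1COC([C@H:8]([CH:2]=[C:4]=[CH2:9])[CH:7]=[O:1])O1`, and the ethoxycarbonyl member is `CCOC(=O)/[CH:8]=[CH:7]/[O:1][CH2:9][C:4]#[CH:2]>>CCOC(=O)[C@H:8]([CH:2]=[C:4]=[CH2:9])[CH:7]=[O:1]`.

B: What sits on the reacting atoms?

A: C8 is a vinyl carbon and carries the varied group: the dioxolane ring in one member, the ester group in the other. C7, its neighbour, bears O1. O1 is joined to C9, and C9 leads on to the alkyne carbons C4 and C2.

B: Which bonds change?

A: C8-C2 forms and O1-C9 breaks. C7-O1 rises to a double bond, C8-C7 drops to a single bond, C9-C4 rises to a double bond, and C4-C2 drops to a double bond. The alkyne ends as an allene and the vinyl ether as an aldehyde. The reacting atoms form a ring of six atoms at the transition state. The varied group stands on an atom that gains a bond.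

B: What would one expect from that position?

A: The forecaster reasoned that the breaking bond would leave negative charge spread over O1, C7 and C8. It argued that a group able to accept that charge at C8 would stabilize the transition state. The forecaster expected the ester group to pass the charge on to its carbonyl oxygen. It thought the 1,3-dioxolan-2-yl group would offer only weak induction and no conjugation. The forecaster expected the ethoxycarbonyl member to have the lower barrier. It expected a moderate margin, since extra stabilization of the conjugated alkene in the reactant would offset part of the gain.

B: Now the barriers.

A: The level is ωB97M-V/def2-TZVP//B3LYP-D3(BJ)/def2-SVP in the gas phase and the energies are given in electronic energy, unless something else is named; a barrier is counted from the reactant at its lowest located minimum. As for the ordering of the pair, the blind forecast that the ethoxycarbonyl member would have the lower barrier does not hold: the barrier in electronic energy above the reactant at its lowest located minimum at ωB97M-V/def2-TZVP//B3LYP-D3(BJ)/def2-SVP in the gas phase for the ethoxycarbonyl member, 34.7 kcal/mol, is higher than that for the 1,3-dioxolan-2-yl member, 31.0 kcal/mol. The blind forecast of 2.5 kcal/mol for the gap by which the ethoxycarbonyl member would lie below the other, both barriers taken in electronic energy above the reactant at its lowest located minimum at ωB97M-V/def2-TZVP//B3LYP-D3(BJ)/def2-SVP in the gas phase, came out 6.2 kcal/mol too large.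

B: Put as one difference?

A: The barrier in electronic energy above the reactant at its lowest located minimum at ωB97M-V/def2-TZVP//B3LYP-D3(BJ)/def2-SVP in the gas phase of the 1,3-dioxolan-2-yl member lies 3.7 kcal/mol below that of the ethoxycarbonyl member.

B: The group sits on C8. What do C8-C2 and O1-C9 look like at each saddle point?

A: The bond orders are of Wiberg's kind, in the IAO basis, at B3LYP-D3(BJ)/def2-SVP. Across the pair, the two members are about the same in the C8-C2 distance, the O1-C9 distance, the share of its change in bond order that C8-C2 has made and the share of its change in bond order that O1-C9 has made, all at the transition state.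

B: And where on the path does each saddle point sit?

A: The transition state is early in both members.

B: Where does the step end?

A: The products are `C=C=C[C@H](C=O)C1OCCO1` and `C=C=C[C@H](C=O)C(=O)OCC`. The reaction energy in electronic energy between the separate, relaxed molecules of the two sides at ωB97M-V/def2-TZVP//B3LYP-D3(BJ)/def2-SVP in the gas phase for the 1,3-dioxolan-2-yl member, -22.1 kcal/mol, is lower than that for the ethoxycarbonyl member, -15.7 kcal/mol.

B: And the same two barriers at the geometry level?

A: There, the barrier in electronic energy above the reactant at its lowest located minimum at B3LYP-D3(BJ)/def2-SVP in the gas phase for the ethoxycarbonyl member, 30.2 kcal/mol, is higher than that for the 1,3-dioxolan-2-yl member, 26.6 kcal/mol.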